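A: For the step `C[C@@H:9](c1ccoc1)[OH:4].C1CC1[N:3]=[CH2:5]>>C[C:9](c1ccoc1)=[O:4].C1CC1[NH:3][CH3:5]`, how high is the barrier, and how much does that number depend on the level of theory?

B: Start with the bonds that have to change: H9-C5 and H4-N3 form, while H9-C9 and O4-H4 break. Now read the left side with those labels in hand. C9 carries a methyl group, a furan ring, the oxygen O4 with its H4, and H9. N3 carries a cyclopropyl ring and is double-bonded to the methylene carbon C5. So H4 leaves O4 and ends on N3, and H9 leaves C9 and ends on C5. On the right side, C9-O4 rises to a double bond and C5-N3 drops to a single bond, which leaves a ketone and a secondary amine.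

The step drawn here, read from left to right, is an uncatalysed transfer of two hydrogens from an alcohol to an imine.

Next, be clear about where the structures come from. The saddle point and the minima on both sides were optimised at B3LYP-D3(BJ)/def2-SVP in the gas phase, and every other level in this answer is a single point on those geometries. That leaves two open questions for you to keep in mind. What barrier does each level give? And how far does each single point stand from the geometry's own level?

Take the barriers first, going through the levels by name. What follows is electronic energy at B3LYP-D3(BJ)/def2-SVP in the gas phase, with each barrier counted from the separated molecules, wherever nothing else is named. The reference for all that comes next is a barrier that comes to 17.7 kcal/mol in electronic energy above the separated molecules at B3LYP-D3(BJ)/def2-SVP in the gas phase. Next comes a barrier that comes to 26.0 kcal/mol in electronic energy above the separated molecules at B3LYP/6-31G(d)//B3LYP-D3(BJ)/def2-SVP in the gas phase. The third level brings a barrier that comes to 22.9 kcal/mol in electronic energy above the separated molecules at B3LYP-D3(BJ)/def2-TZVP//B3LYP-D3(BJ)/def2-SVP in the gas phase. A fourth level brings a barrier that comes to 19.9 kcal/mol in electronic energy above the separated molecules at PBE0-D3(BJ)/def2-TZVP//B3LYP-D3(BJ)/def2-SVP in the gas phase. The fifth brings a barrier that comes to 25.6 kcal/mol in electronic energy above the separated molecules at ωB97X-D/6-311+G(d,p)//B3LYP-D3(BJ)/def2-SVP in the gas phase.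

Now look at the other end of the path. What energy separates the two molecules on the left from the two on the right, level by level? The reference level has a reaction energy that comes to -15.4 kcal/mol in electronic energy between the separate, relaxed molecules of the two sides at B3LYP-D3(BJ)/def2-SVP in the gas phase. The second level has a reaction energy that comes to -16.8 kcal/mol in electronic energy between the separate, relaxed molecules of the two sides at B3LYP/6-31G(d)//B3LYP-D3(BJ)/def2-SVP in the gas phase. For the third there is a reaction energy that comes to -14.4 kcal/mol in electronic energy between the separate, relaxed molecules of the two sides at B3LYP-D3(BJ)/def2-TZVP//B3LYP-D3(BJ)/def2-SVP in the gas phase. For the fourth there is a reaction energy that comes to -14.7 kcal/mol in electronic energy between the separate, relaxed molecules of the two sides at PBE0-D3(BJ)/def2-TZVP//B3LYP-D3(BJ)/def2-SVP in the gas phase. The fifth has a reaction energy that comes to -15.0 kcal/mol in electronic energy between the separate, relaxed molecules of the two sides at ωB97X-D/6-311+G(d,p)//B3LYP-D3(BJ)/def2-SVP in the gas phase.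

Return now to the barriers, and put each single point beside the reference, in the same order as before. For the second level, set against B3LYP-D3(BJ)/def2-SVP, B3LYP/6-31G(d)//B3LYP-D3(BJ)/def2-SVP raises the barrier, counted from the separated molecules, by 8.3 kcal/mol; both barriers are in electronic energy in the gas phase. For the third, set against B3LYP-D3(BJ)/def2-SVP, B3LYP-D3(BJ)/def2-TZVP//B3LYP-D3(BJ)/def2-SVP raises the barrier, counted from the separated molecules, by 5.2 kcal/mol; both barriers are in electronic energy in the gas phase. For the fourth, set against B3LYP-D3(BJ)/def2-SVP, PBE0-D3(BJ)/def2-TZVP//B3LYP-D3(BJ)/def2-SVP raises the barrier, counted from the separated molecules, by 2.2 kcal/mol; both barriers are in electronic energy in the gas phase. For the fifth, set against B3LYP-D3(BJ)/def2-SVP, ωB97X-D/6-311+G(d,p)//B3LYP-D3(BJ)/def2-SVP raises the barrier, counted from the separated molecules, by 7.9 kcal/mol; both barriers are in electronic energy in the gas phase.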